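`[H]/[N:2]=C(/C(=O)[NH2:5])C(N)C(N)=O>>[H]/[N:5]=C(\[O-])C([C@@H](N)C(N)=O)=[NH2+:2]` and `C[C:6](=[C:11]=O)/[C:10](C)=[CH:4]/N>>C[C:6]1=[C:10](C)[C@H:4](N)[C:11]1=O`: the first reaction and the second reaction, in that order. Which of the two has the higher barrier, the hydrogen shift from an amide nitrogen to an imine nitrogen or the closure of an aminovinylketene to a cyclobutenone, and what becomes of the gap between them on the way from electronic energy to free energy?

Start with the first reaction. The starting molecule `[H]/[N:2]=C(/C(=O)[NH2:5])C(N)C(N)=O` is a short open chain. In the middle of it is an imine carbon, doubly bonded to N2, and N2 holds one hydrogen of its own. On one side the imine carbon bears a primary amide, whose nitrogen is N5; H5 is one of the two hydrogens on N5. On the other side it bears a carbon with one hydrogen, a free amino group and a second primary amide. Going round the drawing, the bonds to hydrogen are one on the imine nitrogen, two on N5, one on the chain carbon, two on the amino group and two on the far amide, eight altogether.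

What changes is a single hydrogen's place. N5-H5 breaks and N2-H5 forms. H5 moves from the amide nitrogen to the imine nitrogen, two atoms joined through two carbon atoms of the chain, the carbonyl carbon and the imine carbon. The product `[H]/[N:5]=C(\[O-])C([C@@H](N)C(N)=O)=[NH2+:2]` is drawn with charges. N2 now carries two hydrogens and a positive formal charge and is still doubly bonded to its carbon. N5 keeps one hydrogen and is drawn doubly bonded to the former carbonyl carbon, whose oxygen bears a negative formal charge. The neutral imine and amide of the start have turned into an iminium group next to an imidate group. The amino group, the second amide and the carbon chain come through untouched.

Now the second reaction. `C[C:6](=[C:11]=O)/[C:10](C)=[CH:4]/N` is a ketene: C11 is the ketene carbon, doubly bonded to oxygen and to C6. C6 bears a methyl group and is singly bonded to C10, which bears the other methyl group and is doubly bonded to C4. C4 holds one hydrogen and an amino group. The bonds to hydrogen are three on each methyl group, one on C4 and two on the amino nitrogen, nine altogether. C4 and C11 are the two ends of a chain of four carbon atoms. C4-C11 forms, and the chain is a ring. Within it C6-C11 drops to a single bond, C6-C10 rises to a double bond and C10-C4 drops to a single bond. The product `C[C:6]1=[C:10](C)[C@H:4](N)[C:11]1=O` is a cyclobutenone: a four-membered carbon ring with the ketone at C11, the double bond between the two methyl-bearing carbons, and the amino group on C4, which has become a saturated carbon with four different neighbours.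

Side by side, the two drawings share some features. Each starts from a single open chain and each keeps all its atoms. Both molecules bear an amino group on a carbon with one hydrogen. They part company in much else. The first reaction puts formal charges where there were none, and its skeleton of heavy atoms keeps every link. The second reaction stays neutral throughout, gains a carbon-carbon bond and a ring, and leaves each hydrogen on the atom where it began. The first molecule has four nitrogen atoms and two oxygen atoms on four carbons; the second has one nitrogen and one oxygen on six carbons. Read off the two drawings, in the first reaction a hydrogen is among the atoms whose bonds form or break, in the second reaction none is; both start from one molecule and end as one.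

Each barrier is counted from the minimum at the reactant end of the path; all stand at ωB97M-V/def2-TZVP on geometries from B3LYP-D3(BJ)/def2-SVP in the gas phase. Temperature 298.15 K; zero-point and thermal terms from a frequency calculation at B3LYP-D3(BJ)/def2-SVP. From electronic energy to free energy, the first reaction's barrier in kcal/mol reads 27.3 (electronic energy), 24.7 (zero-point energy added), 24.3 (enthalpy), 25.4 (free energy, harmonic, 1 atm), 25.1 (free energy, low modes after Grimme, 1 M). From electronic energy to free energy, the second reaction's barrier in kcal/mol reads 23.9 (electronic energy), 22.5 (zero-point energy added), 22.3 (enthalpy), 22.9 (free energy, harmonic, 1 atm), 22.8 (free energy, low modes after Grimme, 1 M). A move of the standard state from 1 atm to 1 M changes neither free-energy barrier: one species goes in and one saddle point comes out in each reaction. Apart from the standard state, the last step moves the first reaction's barrier by -0.3 and the second's by -0.1 kcal/mol: the low modes' treatment after Grimme.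

For the hydrogen shift and the ring closure in turn, zero-point energy shifts the first reaction's barrier by -2.6 and the second reaction's by -1.4 kcal/mol; 1.2 kcal/mol lies between the two steps, and the lower one is the first reaction's. Bonds to hydrogen can be counted off both drawings, and the first reaction has eight modes above 2,500 cm-1 in the reactant and seven at the saddle point; the second has nine and nine; in both the first count equals the number of bonds to hydrogen atoms. In the calculation, the modes above 2,500 cm-1 move the first reaction's barrier by -5.4 and the second's by +0.1 kcal/mol: the first reaction's part is the lower by 5.5 kcal/mol; all other modes together move the first's by +2.8 and the second's by -1.5 kcal/mol. Set the hydrogen shift beside the ring closure: as in 79 of 100 pairs of this kind, the reaction with a hydrogen among the atoms whose bonds form or break has the lower zero-point step. The modes above 2,500 cm-1 are the stretches of the bonds to hydrogen; in the first reaction the hydrogen whose bond breaks has no such stretch at the saddle point, and that stretch's zero-point energy comes off the barrier. The amide-to-imine shift has relatives among the computed reactions: among the 276 reactions from one molecule, where a hydrogen goes from nitrogen to nitrogen, the zero-point step has a median of -3.5 and its first and last tenth at -4.4 and -2.5 kcal/mol: the first reaction's, -2.6 kcal/mol, lies between these two tenths. Closures of four-membered rings form a family of their own: among the 2,894 reactions from one molecule with no hydrogen among the atoms whose bonds form or break, whose changing bonds close a ring of four, the zero-point step has a median of -1.9 and its first and last tenth at -3.3 and -0.8 kcal/mol: the second reaction's, -1.4 kcal/mol, lies between these two tenths. Back to the hydrogen shift and the cyclobutenone closure side by side: in electronic energy the first reaction's barrier is the higher by 3.4 kcal/mol, in free energy (low modes after Grimme, 1 M) by 2.3 kcal/mol: the gap has shrunk by 1.1 kcal/mol.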